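What does the hydroxyl group of this substrate do when it meets the acyl pyridinium, and how high is the climb?

Let us begin with the drawn structures: `O=C1O[C@]23C(=C1C)C[C@H]1[C@@](O)(CC[C@@]1([C@](C2)([OH:5])C)O3)C.CC(C)[C:3]([n+:6]1ccc(cc1)N1CCCC1)=O.O=[C:7]([O-:9])C(C)C>>[C:3](C(C)C)(=O)[O:5][C@@]1([C@@]23O[C@@]4(C1)OC(C(=C4C[C@H]3[C@](CC2)(O)C)C)=O)C.O=[C:7](C(C)C)[OH:9].C1CCCN1c1cc[n:6]cc1`

As drawn, the step is an acyl transfer from an acyl pyridinium ion to an alcohol, with a carboxylate taking the proton.

Look at the left side. The substrate carries a tertiary hydroxyl group, O5 with its hydrogen H5, on a ring carbon that also bears a methyl group. A second hydroxyl group elsewhere in the substrate appears unchanged on the right. The isobutyryl pyrrolidinopyridinium has its carbonyl carbon C3 bonded to the ring nitrogen N6, which bears the positive charge. The isobutyrate carries its negative charge on O9, drawn on C7.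

Now look at the right side. O5 is bonded to C3 in an ester, O9 bears the former H5 in the acid, and N6 is a neutral pyridine nitrogen. So O5-C3 and H5-O9 form, while C3-N6 and O5-H5 break.

What might someone make of these drawings? The forecaster was given the drawings, the bonds that change, the method and what was asked, but no number. The forecaster reasoned that the charges would be neutralised in this step, and that this should keep the barrier in check. It judged that a tertiary oxygen in a cage and a branched acyl group would make the approach costly. The forecaster argued that the pyrrolidino group would make C3 a weaker target and strengthen C3-N6. The forecaster inferred a figure for the barrier from these costs and gains.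

The forecaster expected C3 to be pyramidalising at the transition state, with C3-N6 stretched. The forecaster reasoned that the pyridine should leave easily once a tetrahedral adduct had formed. The highest point would lie at the addition and proton transfer. The forecaster reasoned that the proton should be mostly passed to O9, because alkoxide character on O5 would have to develop before the attack.

Now for the calculation.

Both energies and geometries come from a neural network potential named OrbMol v2. The potential approximates ωB97M-V/def2-TZVPD. Each electronic energy includes a correction from a small network trained on related steps at the potential's target DFT level.

Energies are gas-phase electronic energy, measured from the path's first minimum; at the start of the path the molecules form one complex.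

For the climb, the computation yields a barrier that comes to 13.6 kcal/mol. The barrier is counted from a single arrangement and conformer of the partners, and a lower one may exist.

The blind forecast of 13.0 kcal/mol for the barrier lay 0.6 kcal/mol too low.

The step as a whole comes with a reaction energy of -4.0 kcal/mol from one end of the path to the other, the products staying together as one complex.

Next, the geometry, one bond at a time. The new ester bond appears with an O5-C3 length of 1.94 Å at the saddle, beside O5-C3 measuring 1.37 Å at the path's product end.

Wiberg bond orders were computed with GFN2-xTB.

The optimised saddle point shows O5-C3 with a bond order of 0.35 at the saddle point.

Turn to the proton. Its old bond to the substrate shows O5-H5 of length 1.01 Å in the path's first minimum and O5-H5 measuring 1.40 Å in the transition structure. The same structure carries O5-H5 with a bond order of 0.21.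

On the carboxylate side, the computed structure has H5-O9 of length 1.08 Å in the transition structure.

The forecast of 1.12 Å for H5-O9 lay 0.04 Å too long.

The acid carries H5-O9 of length 0.98 Å at the product end.

The carboxylate at the transition state has H5-O9 with a bond order of 0.62 in the transition structure, next to C7-O9 with a bond order of 1.25.

That leaves the bond to the ring nitrogen. It shows C3-N6 with a bond order of 0.82. Its lengths are C3-N6 measuring 1.47 Å at the start of the path and C3-N6 measuring 1.53 Å at the saddle.

The forecast of 1.75 Å for C3-N6 proved 0.22 Å too long. Zero-point energy is not part of the electronic energies, while a hydrogen moves in this step. At the end of this path the pyridine has left the carbon; a shallow tetrahedral adduct on the way is not ruled out at the reference level.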